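You asked me: which number is "the barrier" of this step, when one saddle point can be quoted in several ways?

Look at the drawing first: `C[C:1](C)=[CH:8][CH2:3][O:7][S@:2](=O)c1ccncc1>>C[C:1](C)([CH:8]=[CH2:3])[S:2](=O)(c1ccncc1)=[O:7]`. On the left, C1 carries two methyl groups and is double-bonded to C8. C8 is joined to the methylene carbon C3, and C3 carries O7. O7 links to S2, and S2 holds a further oxygen and a pyridine ring. On the right, S2 is bonded to C1, and the two methyl groups remain on C1. So C1-S2 forms and C3-O7 breaks, while C8-C3 rises to a double bond, C1-C8 drops to a single bond and O7-S2 rises to a double bond. At the transition state, the reacting atoms form a ring of five atoms.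

As drawn, from left to right, this step is a [2,3] rearrangement of an allyl sulfinate to an allyl sulfone.

Now to your question. Every quote of a barrier is correct for its own kind of energy, so each one has to name that kind. How high does the saddle point stand above the reactant? Where does it stand as we go from electronic energy to zero-point energy, enthalpy and free energy? What do the treatment of low modes and the standard state do to it?

The level is ωB97M-V/def2-TZVP//B3LYP-D3(BJ)/def2-SVP in the gas phase, the energies are given in electronic energy and a barrier is counted from the reactant at its lowest located minimum, unless something else is named.

The calculation places the saddle point at a barrier of 35.3 kcal/mol above the reactant at its lowest located minimum, in electronic energy at ωB97M-V/def2-TZVP//B3LYP-D3(BJ)/def2-SVP in the gas phase. Think of the kinds of energy as a ladder starting from that bare number. The first rung carries a barrier of 33.5 kcal/mol above the reactant at its lowest located minimum, in electronic energy with zero-point energy at ωB97M-V/def2-TZVP//B3LYP-D3(BJ)/def2-SVP in the gas phase. The next rung holds a barrier of 33.5 kcal/mol above the reactant at its lowest located minimum, in enthalpy at ωB97M-V/def2-TZVP//B3LYP-D3(BJ)/def2-SVP in the gas phase.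

The free energy of activation is the difference in Gibbs free energy between the transition state and the reactant, the quantity that enters the rate constant of transition-state theory.

For this step, the computed value is a barrier of 33.1 kcal/mol above the reactant at its lowest located minimum, in free energy (harmonic, 1 atm) at ωB97M-V/def2-TZVP//B3LYP-D3(BJ)/def2-SVP in the gas phase. Handling the low modes in another way leads to a barrier of 33.3 kcal/mol above the reactant at its lowest located minimum, in free energy (low modes after Grimme, 1 atm) at ωB97M-V/def2-TZVP//B3LYP-D3(BJ)/def2-SVP in the gas phase. The standard state remains to be changed, and the harmonic route then reaches a barrier of 33.1 kcal/mol above the reactant at its lowest located minimum, in free energy (harmonic, 1 M) at ωB97M-V/def2-TZVP//B3LYP-D3(BJ)/def2-SVP in the gas phase. Making both changes at once leads to a barrier of 33.3 kcal/mol above the reactant at its lowest located minimum, in free energy (low modes after Grimme, 1 M) at ωB97M-V/def2-TZVP//B3LYP-D3(BJ)/def2-SVP in the gas phase.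

And where does the step lead? The path has a reaction energy of 2.3 kcal/mol between the minima at the two ends of the path, in electronic energy at B3LYP-D3(BJ)/def2-SVP in the gas phase. The step has a reaction energy of -10.8 kcal/mol between the minima at the two ends of the path, in electronic energy at ωB97M-V/def2-TZVP//B3LYP-D3(BJ)/def2-SVP in the gas phase.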